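`[H]/N=[C:9](\C)[NH:6][C:4](C(O)O)=[CH2:2]`

The four reacting atoms C2, C4, N6 and C9 make up the ring at the saddle point of the step `[H]/N=[C:9](\C)[NH:6][C:4](C(O)O)=[CH2:2]>>[H]/N=[C:9](\C)[CH2:2]/[C:4](C(O)O)=[N:6]/[H]`. A class here gathers steps in which the same bonds change; in this step a carbon-carbon bond forms, a carbon-nitrogen bond breaks, a carbon-nitrogen single bond becomes a double bond and a carbon-carbon double bond becomes a single bond; its fellow members are steps that start from one molecule, from two public data sets, recomputed here. Of a structure only the changing bonds, and which of them have an atom in common, decide on membership; 10 non-hydrogen atoms is the largest member's size. The reactant is an open chain in which one nitrogen, N6, links its two halves. N6 bears one hydrogen and has single bonds to C9 and C4. C9 is the carbon of an amidine unit: beyond N6 it bears a methyl group and a double bond to an imine nitrogen, which carries one hydrogen. C4 bears a dihydroxymethyl group, a carbon with two hydroxyl groups and one hydrogen, and is joined by a double bond to C2, a terminal methylene carbon. C2 and C9 lie at the two ends of the chain C2, C4, N6, C9, with no bond between them in the reactant. In the step, the new bond C9-C2 forms and N6-C9 breaks. N6-C4 rises to a double bond and C4-C2 drops to a single bond. The product has C2 as a methylene link between C9 and C4, and it holds two imine units: C9 bears the methyl group and its imine nitrogen, while C4 bears the dihydroxymethyl group and N6, which now has a hydrogen as its one further substituent. The two barriers told here count from the minimum at the reactant end of the path; in this class one molecule passes through the saddle point; all at B3LYP-D3(BJ)/def2-SVP, geometries and harmonic frequencies too, as an ideal gas at 298.15 K and 1 atm. To the electronic barrier are added the changes in zero-point energy and thermal enthalpy and the entropy term, which is minus the temperature times the change in entropy. The electronic barrier of this step, 71.5 kcal/mol, becomes 70.2 kcal/mol in free energy: the correction amounts to -1.3 kcal/mol. In the 194 steps counted for this class the median correction is -1.7 kcal/mol, four in five from -3.4 kcal/mol to -0.6 kcal/mol; this step's correction lies inside that range. Taking 1.7 kcal/mol off the electronic barrier of each of these steps gave the one in free energy to within 1.7 kcal/mol in at least four cases in five: the margin to keep. Here: 69.8 kcal/mol with the median correction, 70.2 kcal/mol by the calculation: 0.4 kcal/mol apart, inside the margin.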